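`N#Cc1ccc(/[CH:3]=[CH:2]/[O:1][CH2:6][C:8]#[CH:4])cc1>>N#Cc1ccc([C@H:3]([CH:4]=[C:8]=[CH2:6])[CH:2]=[O:1])cc1`

`CCOC(=O)/[CH:3]=[CH:2]/[O:1][CH2:6][C:8]#[CH:4]>>CCOC(=O)[C@H:3]([CH:4]=[C:8]=[CH2:6])[CH:2]=[O:1]`

One class holds both reactions shown: taken from left to right as drawn, either one is a propargyl Claisen-type [3,3]-sigmatropic rearrangement to an allene.

The 4-cyanophenyl member and the ethoxycarbonyl member share one chain of six atoms on the left-hand side: C3 is double-bonded to C2, C2 is bonded to the ether oxygen O1, O1 to the methylene carbon C6, C6 to C8, and C8 is triple-bonded to the terminal carbon C4. On the right-hand side of each reaction stands an aldehyde, with C2 as its carbonyl carbon and O1 as its oxygen, and an allene, whose three carbons C4, C8 and C6 lie in a row, with C4 attached to C3. C3-C4 is the new bond of the right-hand side, and O1-C6 is lost. C2-O1 rises to a double bond, C3-C2 drops to a single bond, C6-C8 rises to a double bond, and the triple bond C8-C4 is a double bond on the right-hand side. The one group changed is the substituent on C3: in the 4-cyanophenyl member a 4-cyanophenyl group, bound through a ring carbon, and in the ethoxycarbonyl member an ethoxycarbonyl group, bound through its carbonyl carbon. On both sides of each reaction this group sits directly on C3, an atom whose bonds change: on the left-hand side C3 carries the group and C2, and on the right-hand side it carries the group, C2 and C4.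

Reactants and products keep the structures optimised at B3LYP-D3(BJ)/def2-SVP, where their harmonic frequencies are computed as well; the reaction energies compared come from the single level B3LYP-D3(BJ)/def2-SVP, for the gas phase; a difference of 1.0 kcal/mol or less is too close to call; above that, the lower reaction energy is the more negative or less positive one; either member's reaction energy is a difference between the reactant and the product, each at its lowest located minimum: right-hand side less left-hand side; free energy is meant at 298.15 K, with each molecule as an ideal gas at 1 atm. The reaction energies in electronic energy are -18.9 kcal/mol (the 4-cyanophenyl member) and -15.9 kcal/mol (the ethoxycarbonyl member); the 4-cyanophenyl member's reaction energy is the lower of the two, by 3.0 kcal/mol. In free energy, -20.3 kcal/mol is computed as the reaction energy of the 4-cyanophenyl member, -18.2 kcal/mol as that of the ethoxycarbonyl member, so that the 4-cyanophenyl member lies 2.1 kcal/mol lower. The difference, the ethoxycarbonyl member's reaction energy less the 4-cyanophenyl member's, is itself a reaction energy: that of a formal exchange, the ethoxycarbonyl member's reaction run forwards and the 4-cyanophenyl member's run backwards. From electronic energy to free energy, -1.4 kcal/mol is the shift of the 4-cyanophenyl member's reaction energy and -2.3 kcal/mol that of the ethoxycarbonyl member's; the difference between the two changes by 0.9 kcal/mol, from +3.0 kcal/mol to +2.1 kcal/mol. Within the class (79 counted pairs from 54 reactions), a reaction energy shifts by 1.2 kcal/mol in the median, a difference by 0.9 kcal/mol (sizes only); eight in ten differences change by 1.5 kcal/mol at most; for the 69 pairs that can be ranked in electronic energy, the ranking in free energy is the same in 67, reversed in none and too close to call in 2; this pair was itself counted. For one more pair from the class, the difference in electronic energy is kept as the estimate in free energy, with 1.5 kcal/mol either way covering eight cases out of ten; the lower member stays the lower in 67 of 69 pairs that can be ranked; for a single reaction energy the median shift is 1.2 kcal/mol, above the difference's 0.9 kcal/mol yet under two times that; what is measured is the change of the kind of energy, not the error of the harmonic treatment. The rule, applied to this pair, misses by 0.9 kcal/mol, within the 1.5 kcal/mol allowed; the ranking is the same both times: the 4-cyanophenyl member lies lower in electronic energy and in free energy.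

How often such an estimate holds was counted on some computed cases of the class; for further cases it may hold less often.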